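On seeing these structures, a forecaster would ask first which end of each molecule should play which role. The reaction as drawn is `O=C1CC[N+:8](=[CH2:7])[N-:4]1.Fc1ccccc1[C:1]#[CH:5]>>O=C1CC[N:8]2[CH2:7][CH:5]=[C:1](c3ccccc3F)[N:4]12`. As drawn, from left to right, this step is a 1,3-dipolar cycloaddition of an azomethine imine to an alkyne. Partner A is `[CH2:7]=[N+:8]1CCC(=O)[N-:4]1`, which bears N4, C7 and N8, and partner B is `[CH:5]#[C:1]c1ccccc1F`, which bears C1 and C5. Partner A holds a five-membered ring of N4, N8, two methylene carbons and a carbonyl carbon. N8 carries the formal positive charge and is drawn doubly bonded to the methylene carbon C7, and N4, next to the carbonyl, carries the formal negative charge. Partner B is a terminal alkyne: C5 bears the hydrogen, and C1 bears the fluorinated aryl ring. Two bonds form, C7-C5 and N4-C1, and they close a new five-membered ring of N4, N8, C7, C5 and C1. In the product C7-N8 is a single bond and C5-C1 is a double bond.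

The forecaster reasoned that C7 would serve as the electrophilic end of the dipole and that N4 would serve as its nucleophilic end. It thought that the ring carbonyl would somewhat stabilize N4. The forecaster assumed that the filled pi orbital of partner B would carry its larger coefficient on C5. It judged that this filled orbital and the empty orbital of partner A would form the main interaction. The forecaster argued that the alkyne would be unactivated except by its aryl group; it concluded that the pairing of the two partners would be only moderate. From that pairing the forecaster inferred a figure for the barrier above the complex of the two partners. The forecaster expected C7-C5 to lead at the transition state. N4-C1 was thought to lag because the nitrogen lone pair would engage later. The forecaster pictured both forming bonds as partly developed at the saddle point; it concluded that the transition state would be central.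

Turning to the calculation, the level is ωB97M-V/def2-TZVP//B3LYP-D3(BJ)/def2-SVP in the gas phase, the energies are given in electronic energy and a barrier is counted from the complex of the two partners, unless something else is named. The climb comes out as a 15.8 kcal/mol barrier at ωB97M-V/def2-TZVP//B3LYP-D3(BJ)/def2-SVP in the gas phase, in electronic energy, above the complex of the two partners. The blind forecast of 20.0 kcal/mol for the barrier in electronic energy above the complex of the two partners at ωB97M-V/def2-TZVP//B3LYP-D3(BJ)/def2-SVP in the gas phase turned out 4.2 kcal/mol too high. The whole step carries a -47.8 kcal/mol reaction energy at ωB97M-V/def2-TZVP//B3LYP-D3(BJ)/def2-SVP in the gas phase, in electronic energy, between the minima at the two ends of the path.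

The optimised saddle point has C7-C5 at 2.10 Å at the transition state. The forecast of 2.15 Å for C7-C5 turned out 0.05 Å too long, which counts as a hit. At the nitrogen end stands N4-C1 at 2.59 Å. The forecast of 2.45 Å for N4-C1 turned out 0.14 Å too short, which counts as a hit. The product end has C7-C5 at 1.51 Å at the product end of the path and N4-C1 at 1.40 Å.

The motion across the saddle point appears as a single imaginary frequency of 369i cm-1. C7-C5 makes up 89% of the stretching of the two forming bonds in the imaginary mode, and N4-C1 makes up 11% of the stretching of the two forming bonds in the imaginary mode. Along the path the bonds change in one stage.

The electronic side of the structure comes next. Charges are IAO charges and bond orders are Wiberg bond orders in the IAO basis, at B3LYP-D3(BJ)/def2-SVP. The two molecules carry a net charge of 0.02 e on partner A at the transition state and a net charge of -0.02 e on partner B at the transition state. For the forming bonds the saddle point has C7-C5 with a bond order of 0.38 at the transition state and N4-C1 with a bond order of 0.15. For the bonds drawn as multiple in the partners it has C7-N8 with a bond order of 1.38 and C5-C1 with a bond order of 2.47. C7-C5 has covered 37% of the way to its product bond order, while N4-C1 has covered 14% of the way to its product bond order. On average the two forming bonds stand at 26% of their change in bond order, with a synchronicity of 0.54 at the transition state. The blind forecast that the transition state would be central does not hold: this is an early transition state.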